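How far along its path does the saddle point of this step lie, and where does that place it among the steps of its class?

Start with the groups on the reacting atoms in the reaction as drawn, `O=C(C(F)(F)F)[C@H:3]1[CH:5]=[CH:4][CH2:1][S:2]1(=O)=O>>O=C(C(F)(F)F)/[CH:3]=[CH:5]\[CH:4]=[CH2:1].O=[S:2]=O`. C3 carries one hydrogen and a carbonyl group, and the carbon of that carbonyl group carries a trifluoromethyl group. C3 is also the stereocentre of the reactant. C1, the other carbon bound to S2, is a methylene carbon with two hydrogens and no substituent. S2 carries two doubly bonded oxygens and is joined to both C3 and C1. C5 stands next to C3, C4 stands next to C1, and each of the two carries one hydrogen. They are joined to each other by the double bond of the ring. The ring of the reactant has five atoms: S2, C3, C5, C4 and C1. The two carbons on the sulfur therefore differ as drawn: C3 bears the carbonyl group, and C1 bears only hydrogens. Every species in the reaction is drawn without formal charges.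

The step drawn here, read from left to right, is a cheletropic loss of sulfur dioxide from a 3-sulfolene to a diene.

Two bonds break, and both of them end at the same sulfur atom: C3-S2 breaks and C1-S2 breaks. No two atoms that were unconnected become bonded, and no hydrogen moves. The three carbon-carbon bonds of the ring stay in place and change their order: C3-C5 rises to a double bond, C4-C1 rises to a double bond, and C5-C4 drops to a single bond. S2 departs with its two oxygens as sulfur dioxide, `O=S=O`. The four ring carbons remain as an open chain, the diene `[CH2:1]=[CH:4]/[CH:5]=[CH:3]\C(=O)C(F)(F)F`. In that product the carbonyl group still sits on C3, and C1 is a methylene end with its two hydrogens. The product is drawn with the carbonyl group and C4 cis across the C3-C5 double bond. In the transition state of this step, the carbonyl group on C3 is s-cis to the forming C3-C5 double bond.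

A bond's progress is the share made of its change in Wiberg bond order from end to end of the path; the energies, electronic, in the gas phase, at B3LYP-D3(BJ)/def2-SVP, count from the minimum at the reactant end of the path. The step has a barrier of 16.4 kcal/mol and a reaction energy of -1.9 kcal/mol. The saddle point in numbers: C3-S2 2.49 Å (bond order 0.23) and C1-S2 2.22 Å (bond order 0.41). On the mean the two breaking bonds have come 56% of their way at the saddle point; the 408 steps of its class computed alike show a median of 54%, eight of ten between 50% and 58%: this step lies inside that span. Cut in two at their median reaction energy, +1.1 kcal/mol, these steps stand so: the half with the lower reaction energies has its saddle points at a median of 54%, the other half at 55%: within a point of each other: in this class the two halves do not part; this step is of the half with the lower reaction energies. Three classes, computed alike and ordered by their median reaction energies, each with that median and, behind it, the median of how far the bonds have come at its saddle points: a Diels-Alder reaction with an alkyne as the dienophile, 78 steps: -54.9 kcal/mol, 29%; a six-electron ring closure of a dienylketene to a cyclohexa-2,4-dienone, 94 steps: -28.2 kcal/mol, 28%; this step's class, 408 steps: +1.1 kcal/mol, 54%. Within 4 points of the median of this step's class: there lie eight of ten or more of its steps, and so much a next step of the class has to allow for. This step's barrier is better taken from ωB97M-V/def2-TZVP, which on the same geometries gives 31.1 kcal/mol. For steps of this kind ωB97M-V/def2-TZVP puts the reaction energy about 13 kcal/mol higher than B3LYP-D3(BJ)/def2-SVP does, which would make it about +11 kcal/mol for this step. In electronic energy the step is therefore uphill, not downhill. At ωB97M-V/def2-TZVP the median reaction energy for this step's class would be about +14 kcal/mol in place of +1.1 kcal/mol.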